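Which bonds have to be made and broken in `O=[C:8]1[CH2:7][C@H:9](c2ccncc2)[O:3]1>>O=[C:8]=[O:3].c1cc([CH:9]=[CH2:7])ccn1`, and what is each molecule on its two sides?

The step drawn here, read from left to right, is a loss of carbon dioxide from a beta-lactone ([2+2] cycloreversion to an alkene).

C7-C8 and C9-O3 are the two bonds that break. No atom pair is joined on the product side that was unjoined on the reactant side, yet two bonds present in the reactant change in kind: C7-C9 rises to a double bond, and O3-C8 rises to a double bond.

The reactant is a four-membered cyclic ester with a pyridine ring as its one substituent. In ring order its atoms are O3, the carbonyl carbon C8, the methylene carbon C7 and C9. C9 is the drawn stereocentre: it bears one hydrogen and the pyridine ring, attached at the ring carbon para to the nitrogen. C7 bears two hydrogens.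

The product side holds two molecules. In carbon dioxide, C8 is the central carbon, with double bonds to O3 and to the oxygen that was its carbonyl oxygen. The other product is a vinylpyridine, in which C9 is the vinyl carbon attached to the pyridine ring and C7 is the terminal methylene. Neither product has a stereocentre.

Throughout this class one molecule becomes two; the level is B3LYP-D3(BJ)/def2-SVP in the gas phase, for geometries and harmonic frequencies too; both reaction energies are taken between the separate, relaxed molecules of the two sides, the reactant side's energy being taken off the product side's.

For this step the calculation gives a reaction energy of -11.8 kcal/mol in electronic energy and of -14.7 kcal/mol with zero-point energy: its correction is -2.9 kcal/mol.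

The correction is a change in zero-point energy, the energy that every vibration keeps even at absolute zero: where one molecule splits, some of its vibrations turn into translation and rotation of the two parts, which takes from the product side's zero-point energy.

Taking every class together, over 8,144 computed steps in which one molecule becomes two, none larger than 24 non-hydrogen atoms, the median of the corrections is -3.8 kcal/mol and four in five fall between -5.0 kcal/mol and -2.4 kcal/mol; for a step whose class is not counted, that gives: electronic reaction energy less 3.8 kcal/mol, margin 1.4 kcal/mol.

Narrowed to this class (172 counted steps) the median correction is -2.6 kcal/mol and four in five fall between -3.2 kcal/mol and -2.3 kcal/mol; this step lies inside that range.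

The reaction energy with zero-point energy of a further step of this class is estimated by its electronic reaction energy less 2.6 kcal/mol, the margin being 0.6 kcal/mol (how far that range reaches from its median); the margins told here describe the correction's spread, not the reaction energy's accuracy.

On this step, by the count of molecules alone, -11.8 kcal/mol less 3.8 kcal/mol gives -15.6 kcal/mol, 0.9 kcal/mol from the computed -14.7 kcal/mol: inside the count's margin of 1.4 kcal/mol.

With the class known, -11.8 kcal/mol less 2.6 kcal/mol comes to -14.4 kcal/mol, which leaves 0.3 kcal/mol to the computed -14.7 kcal/mol, inside the class's margin of 0.6 kcal/mol; of the two the class's rule lands nearer.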